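The bonds to be made and broken in this step are named by the atom labels of `C[c:1]1[c:5](O)[cH:8][nH][c:9]1N>>C[C:1]1=[C:5](O)[CH:8]2N[C:9]12N`. Sorted by what happens to the bonds, this step stands with steps that start from one molecule, from two public data sets, recomputed at one level, in which likewise a carbon-carbon bond forms, an aromatic carbon-carbon bond becomes a double bond, two aromatic carbon-carbon bonds become single bonds and two aromatic carbon-nitrogen bonds become single bonds. For the class it counts which bonds change and which of them share an atom, nothing else in the molecule; no member has more than 9 non-hydrogen atoms. The reactant is a pyrrole: a five-membered ring of four carbons and one nitrogen, and that nitrogen carries a hydrogen. In ring order from the nitrogen, C9 bears an amino group, C1 a methyl group, C5 a hydroxyl group and C8 a hydrogen. C8 and C9 are the two ring carbons bonded to the nitrogen, and they are the atoms that join. C9-C8 forms, the one new bond of the drawing, linking two atoms that have the nitrogen between them in the ring. No bond breaks outright: C5-C8 drops to a single bond, C9-C1 drops to a single bond, and C5-C1 rises to a double bond. The product is bicyclic: a four-membered ring of C1, C5, C8 and C9 shares the new bond with a three-membered ring closed by the nitrogen. C8 and C9 are now saturated carbons, C8 with its hydrogen and C9 with its amino group, and the methyl and hydroxyl groups stand on the double bond. Measured from the minimum at the reactant end of the path, the two barriers share one level, B3LYP-D3(BJ)/def2-SVP in the gas phase, which also gave geometries and harmonic frequencies; in this class one molecule passes through the saddle point. At absolute zero the vibrations still hold energy, the zero-point energy; its change up to the saddle point corrects the electronic barrier. The electronic barrier of this step, 86.7 kcal/mol, becomes 84.7 kcal/mol with zero-point energy: the correction amounts to -2.0 kcal/mol. -2.4 kcal/mol is the median correction over 58 of the class's steps, and -2.9 kcal/mol to -1.6 kcal/mol holds four in five of them; the step told here lies inside that range. An estimate for a further step of the class: its electronic barrier with 2.4 kcal/mol taken off, give or take 0.8 kcal/mol; at least four counted steps in five bear that out. 86.7 kcal/mol less 2.4 kcal/mol leaves 84.3 kcal/mol; computed: 84.7 kcal/mol; the gap, 0.4 kcal/mol, lies inside the margin.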